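Two bonds have to be made in `O=[C:3]=[CH:4]Br.BrC=[C:6]=[O:8]>>O=[C:3]1[C@H:4](Br)/[C:6](=C/Br)[O:8]1`: C4-C6 and C3-O8. No bond has to break outright. What gives way is bond order: C4-C3 drops to a single bond, and C6-O8 drops to a single bond.

Which atoms come from which reactant? Both reactants are the same molecule, `O=C=CBr`, a ketene with one bromine on its end carbon. One copy, `O=[C:3]=[CH:4]Br`, brings the central carbon C3 and the bromine-bearing carbon C4. The other copy, `BrC=[C:6]=[O:8]`, brings its central carbon C6 and its oxygen O8. One reacts across C3 and C4, the other across C6 and O8.

What becomes of each atom? C3 keeps its double bond to oxygen and is bonded to C4 and O8 by single bonds. C4 keeps its bromine and its hydrogen, is bonded to C3 and C6, and is a stereocentre in the product. C6 keeps its double bond to the second bromine-bearing carbon. O8 is bonded to two carbons, C6 and C3.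

What does the product look like? The product `O=[C:3]1[O:8]/[C:6](=C\Br)[C@H:4]1Br` holds a four-membered ring. Going round it, the atoms are C3, C4, C6 and O8. Outside the ring stand the carbonyl oxygen on C3, the bromine on C4 and the bromomethylidene group on C6.

No structure was relaxed in a solvent: each number there rests on single points at the gas-phase geometries and is set against the gas phase; energies are electronic, at B3LYP-D3(BJ)/def2-SVP, the barrier counted from the complex of the two partners; 0.5 kcal/mol or less counts as about the same.

The calculation gives a barrier of 16.4 kcal/mol in the gas phase.

The conductor-like model lowers the barrier by 6.3 kcal/mol in acetonitrile and lowers it by 3.3 kcal/mol in toluene.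

SMD lowers the barrier by 6.1 kcal/mol in acetonitrile and lowers it by 2.9 kcal/mol in toluene.

For each solvent the two continuum models, the conductor-like one and SMD, give barriers within 0.5 kcal/mol of each other.

Charges are IAO charges.

C3, C4, C6 and O8 are the labelled atoms, the two carbons of one reactant and the central carbon and the oxygen of the other; at them C4-C6 and C3-O8 form, and C4-C3 and C6-O8 drop to single bonds.

Signs aside, the labelled atoms bear about as much charge at the transition state as at the reactant end of the path.

Take 100 steps computed alike whose labelled atoms bear about as much charge, signs aside, at the transition state: acetonitrile in the conductor-like model lowers the barrier in 51 of them, leaves it about the same in 33 and raises it in 16; this step is among the 51 with the lower barrier; in SMD acetonitrile lowers this step's barrier.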